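On seeing the structures, the forecaster thought of a ring of moving atoms. The reaction as drawn is `C[CH:3](/[N:4]=[N:2]/N)[C:9](C)(C)[CH3:6]>>C[C:9](C)=[CH2:6].C[CH-:3][NH:4][N:2]=[NH2+]`. C9-C3 breaks, C6-H6 breaks and N4-H6 forms. C9-C6 rises to a double bond, as does the bond from N2 to the terminal nitrogen, and N2-N4 drops to a single bond. One product is the alkene `C=C(C)C`. The other is `C[CH-:3][NH:4][N:2]=[NH2+]`, with a formal negative charge on C3 and a formal positive charge on the terminal nitrogen beyond N2.

What should such a step cost, and what should its saddle point look like? The forecaster judged that a ring of five atoms would be an awkward one. It reasoned that the tertiary carbon C9 would stabilise the partial positive character of a lengthening C9-C3 bond. The forecaster argued that the accepting side would be the problem. Separated charges should be very costly, and the single methyl group on C3 would do little for the negative carbon. The forecaster concluded that the step should be strongly endothermic, and that the transition state should lie late. The forecaster expected the breaking carbon-carbon bond to be very stretched and the forming bond from nitrogen to hydrogen to be close to complete. The awkward ring and the separated charges would both be expected to push the barrier up. The forecaster inferred a figure for the barrier and one distance each for C9-C3 and N4-H6.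

How high is the climb? What follows is electronic energy at ωB97M-V/def2-TZVP on geometries from B3LYP-D3(BJ)/def2-SVP in the gas phase wherever nothing else is named, with each barrier counted from the minimum at the reactant end of the path. The calculation gives an 84.5 kcal/mol barrier in electronic energy above the minimum at the reactant end of the path at ωB97M-V/def2-TZVP//B3LYP-D3(BJ)/def2-SVP in the gas phase. The blind forecast of 70.0 kcal/mol for the barrier in electronic energy above the minimum at the reactant end of the path at ωB97M-V/def2-TZVP//B3LYP-D3(BJ)/def2-SVP in the gas phase lies 14.5 kcal/mol under the calculated value. For the step as a whole, the computed result is a reaction energy in electronic energy between the minima at the two ends of the path at ωB97M-V/def2-TZVP//B3LYP-D3(BJ)/def2-SVP in the gas phase that comes to 47.9 kcal/mol.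

How far apart are the atoms at the saddle point? The carbon-carbon bond goes from C9-C3 measuring 1.57 Å at the reactant end of the path to C9-C3 measuring 2.34 Å at the transition state. On this distance, the forecast of 2.30 Å for C9-C3 is 0.04 Å shorter than the calculated value and counts as a hit.

What about the hydrogen on its way across? The bond that H6 makes to nitrogen ends up as N4-H6 measuring 1.03 Å at the product end of the path, and the optimised saddle point has N4-H6 measuring 1.26 Å at the transition state. The forecast of 1.20 Å for N4-H6 is 0.06 Å shorter than the calculated value and counts as a hit. The bond that H6 leaves goes from C6-H6 measuring 1.10 Å at the reactant end of the path to C6-H6 measuring 1.50 Å at the transition state.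

How far has the bonding itself changed? Bond orders are Wiberg bond orders in the IAO basis and charges are IAO charges, at B3LYP-D3(BJ)/def2-SVP. The three bonds that form or break stand at a bond order of 0.49 for N4-H6 at the transition state, a bond order of 0.31 for C9-C3 and a bond order of 0.37 for C6-H6. Three of the bonds that change in computed order stand at a bond order of 1.28 for C3-N4 (drawn single on both sides), a bond order of 1.40 for C9-C6 and a bond order of 1.53 for N2-N4. For the migrating hydrogen, C6-H6 and N4-H6 are about equally far along at the transition state. Along the path C6-H6 and N4-H6 change together.

And the charges on C3 and N4? C3 goes from 0.01 e on C3 at the reactant end of the path to -0.15 e on C3 at the transition state. N4 goes from -0.23 e on N4 at the reactant end of the path to -0.04 e on N4 at the transition state.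

Where on the path does the saddle point stand? The three forming and breaking bonds have made 63% of their change in bond order on average. The same structure has a synchronicity of 0.97 at the transition state. The path has a single stage. The blind forecast that the transition state would be late holds: this is a late transition state.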